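`CC/[C:7](C)=[S+:9]/[O-:4].FC(F)(F)[C:1]#[CH:3]`

The question is how high the barrier of this step is, and which number that word refers to. C7 of the sulfine carries an ethyl and a methyl group and is doubly bonded to S9, which bears O4. On the alkyne, C1 carries the trifluoromethyl group and C3 carries a hydrogen. The reaction as drawn is `CC/[C:7](C)=[S+:9]/[O-:4].FC(F)(F)[C:1]#[CH:3]>>CC[C@:7]1(C)[S:9][O:4][CH:3]=[C:1]1C(F)(F)F`. The step drawn here, read from left to right, is a 1,3-dipolar cycloaddition of a sulfine (a thiocarbonyl oxide) to an alkyne. C7-C1 and O4-C3 are new bonds, and they close a ring of five atoms: C7, S9, O4, C3 and C1. C7-S9 drops to a single bond, and C1-C3 drops from a triple to a double bond.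

The forecaster reasoned that the trifluoromethyl group would make the alkyne a better partner for the dipole. It reasoned that C7 would act as the nucleophilic end of the dipole, which is probably mistaken, as in a sulfine that end is normally the oxygen. The forecaster expected this pairing to cost energy because C7 would become a quaternary centre. It thought that bending the linear alkyne and the sulfine would be the main cost. The step should run strongly downhill because two sigma bonds would replace two pi bonds. The charge separation of the sulfine should also be relieved. The forecaster expected the ring alkene and the sulfur-oxygen single bond to temper that gain.

Barriers are counted from the separated molecules; unless something else is named they are given in electronic energy, in the gas phase, at ωB97M-V/def2-TZVP//B3LYP-D3(BJ)/def2-SVP. On this convention the saddle point stands at a barrier of 18.6 kcal/mol in electronic energy above the separated molecules at ωB97M-V/def2-TZVP//B3LYP-D3(BJ)/def2-SVP in the gas phase. The blind forecast of 16.0 kcal/mol for the barrier in electronic energy above the separated molecules at ωB97M-V/def2-TZVP//B3LYP-D3(BJ)/def2-SVP in the gas phase lies 2.6 kcal/mol under the calculated value.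

Now the kind of energy. Zero-point energy brings a barrier of 19.8 kcal/mol in electronic energy with zero-point energy above the separated molecules at ωB97M-V/def2-TZVP//B3LYP-D3(BJ)/def2-SVP in the gas phase. Thermal terms then give a barrier of 19.1 kcal/mol in enthalpy above the separated molecules at ωB97M-V/def2-TZVP//B3LYP-D3(BJ)/def2-SVP in the gas phase. The harmonic entropy leads to a barrier of 32.9 kcal/mol in free energy (harmonic, 1 atm) above the separated molecules at ωB97M-V/def2-TZVP//B3LYP-D3(BJ)/def2-SVP in the gas phase.

The treatment of low modes after Grimme gives each vibration an entropy between that of a harmonic oscillator and that of a free rotor, the softer the vibration the closer to the rotor, while zero-point energy and enthalpy stay harmonic. This treatment yields a barrier of 33.3 kcal/mol in free energy (low modes after Grimme, 1 atm) above the separated molecules at ωB97M-V/def2-TZVP//B3LYP-D3(BJ)/def2-SVP in the gas phase. A change of standard state brings a barrier of 31.0 kcal/mol in free energy (harmonic, 1 M) above the separated molecules at ωB97M-V/def2-TZVP//B3LYP-D3(BJ)/def2-SVP in the gas phase. With the Grimme treatment, the same change brings a barrier of 31.4 kcal/mol in free energy (low modes after Grimme, 1 M) above the separated molecules at ωB97M-V/def2-TZVP//B3LYP-D3(BJ)/def2-SVP in the gas phase.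

Next comes the starting point of the count. The two partners also form a complex, the minimum at the reactant end of the path, and from it the calculation has a barrier of 24.4 kcal/mol in electronic energy above the complex of the two partners at ωB97M-V/def2-TZVP//B3LYP-D3(BJ)/def2-SVP in the gas phase. The same saddle point also shows a barrier of 26.6 kcal/mol in free energy (low modes after Grimme, 1 atm) above the complex of the two partners at ωB97M-V/def2-TZVP//B3LYP-D3(BJ)/def2-SVP in the gas phase.

How far apart do the two zeros lie? Counted from the complex of the two partners the barrier in electronic energy at B3LYP-D3(BJ)/def2-SVP in the gas phase is 9.9 kcal/mol higher than counted from the separated molecules. The depth of the complex is no sharp number here: in a double-zeta basis close partners borrow each other's basis functions, and that lowers both the complex and the transition state by a few kcal/mol against the separated molecules.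

The step ends in the ring `CC[C@]1(C)SOC=C1C(F)(F)F`. The two sides show a reaction energy of -56.6 kcal/mol in electronic energy between the separate, relaxed molecules of the two sides at ωB97M-V/def2-TZVP//B3LYP-D3(BJ)/def2-SVP in the gas phase. The blind forecast of -38.0 kcal/mol for the reaction energy in electronic energy between the separate, relaxed molecules of the two sides at ωB97M-V/def2-TZVP//B3LYP-D3(BJ)/def2-SVP in the gas phase lies 18.6 kcal/mol over the calculated value. The path has a reaction energy of -50.8 kcal/mol in electronic energy between the minima at the two ends of the path at ωB97M-V/def2-TZVP//B3LYP-D3(BJ)/def2-SVP in the gas phase. The geometry level has a reaction energy of -59.7 kcal/mol in electronic energy between the minima at the two ends of the path at B3LYP-D3(BJ)/def2-SVP in the gas phase.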